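`C=CC[N:3]=[N+:2]=[N-:8].CCOC[C:7]#[CH:4]`

Look at the ring of five atoms in which the bonds change: N3, N2 and N8 from the azide, C4 and C7 from the alkyne. Here is the reaction as drawn, with those labels on the atoms: `C=CC[N:3]=[N+:2]=[N-:8].CCOC[C:7]#[CH:4]>>C=CC[n:3]1[n:2][n:8][cH:4][c:7]1COCC`. As drawn, from left to right, this step is a 1,3-dipolar cycloaddition of an azide to an alkyne.

Now read the structures with me. The azide chain of three nitrogens runs N3, N2, N8. N3 is the nitrogen that carries the allyl group, N2 is the central atom with the formal positive charge, and N8 is the terminal atom with the formal negative charge. In the alkyne, C7 carries the ethoxymethyl group and C4 carries the hydrogen. What must happen? Two bonds form, N3-C7 and N8-C4, and each one joins an end of the azide to an end of the alkyne. In the drawn product, N3 keeps the allyl group, C7 keeps the ethoxymethyl group, and the atoms N3, N2, N8, C4 and C7 make up a ring of five.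

Before you walk along the path, fix two conventions. What follows is electronic energy at B3LYP-D3(BJ)/def2-SVP in the gas phase, with each barrier counted from the complex of the two partners, wherever nothing else is named. The bond orders are of Wiberg's kind, in the IAO basis and the charges are IAO charges.

Now follow the reaction from the reactant end. Keep your eye on the pairs N3 and C7, N8 and C4. 24% of the way along the stretch of the path in which the bonds change, the electronic energy at B3LYP-D3(BJ)/def2-SVP in the gas phase lies 15.7 kcal/mol above the complex of the two partners; N3-C7 measures 2.23 Å (bond order 0.21), N8-C4 measures 2.26 Å (0.24).

Where does the transition state lie? 30% of the stretch of the path in which the bonds change lies before the transition state. How high does it stand? In the calculation the climb comes out as a 16.0 kcal/mol barrier in electronic energy above the complex of the two partners at B3LYP-D3(BJ)/def2-SVP in the gas phase. Beside it stands a 20.1 kcal/mol barrier in electronic energy above the complex of the two partners at ωB97M-V/def2-TZVP//B3LYP-D3(BJ)/def2-SVP in the gas phase. How far have the bond changes come at that saddle point? Judged by how far the bond changes have come at the transition state, 22% on average (under 40% early, over 60% late), the transition state is early; the per cent of the stretch says where it lies on the way, which is another measure. Of the two new bonds, which has come further there, N8-C4 or N3-C7? N8-C4 and N3-C7 are about equally far along at the transition state.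

What about the whole stretch: do N3-C7 and N8-C4 change together, or one after the other? Along the path N8-C4 and N3-C7 change together. At what point does each of them reach half of its change? N3-C7 reaches half of its change at 56% of the stretch of the path in which the bonds change, and N8-C4 reaches half of its change at 54% of that stretch. The path has a single stage.

Go on now toward the product end. Look again at N3 and C7, then at N8 and C4. 76% of the way along the stretch of the path in which the bonds change, the electronic energy at B3LYP-D3(BJ)/def2-SVP in the gas phase lies 26.4 kcal/mol below the complex of the two partners; N3-C7 measures 1.69 Å (bond order 0.90), N8-C4 measures 1.64 Å (1.00). The point at 76% of that stretch is not the path's end: its energy stands 45.9 kcal/mol above the minimum at the product end of the path. The calculation gives a reaction energy that comes to -72.3 kcal/mol in electronic energy between the minima at the two ends of the path at B3LYP-D3(BJ)/def2-SVP in the gas phase.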